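The structure is `c1(CC(C)C)ccc([C@@H:4](C)[C:1]([NH:5][c:3]2nccnc2)=[O:2])cc1`

Read from the isobutyl end, the chain reaches a benzene ring, and the opposite corner of that ring carries C4, which holds a methyl group and joins C1. C1 carries O2 and is bonded to N5, and N5 holds H5 and C3 of a pyrazine ring. The moving part is C1-N5. What happens here is a rotation around the bond from carbon to nitrogen in an N-aryl amide. The group joined through N5-C3 turns as well. The side of O2 is held by H5 at the start and by C3 at the end. Behind coordinates and energies stands the neural network potential OrbMol v2.

The forecaster saw that H5 on the side of O2 placed the pyrazine ring anti to the carbonyl oxygen and beside the branched carbon C4, a crowded cis-type amide, and judged that the motion would run downhill to the usual arrangement. It reasoned that the end form also gained from the ring, which could lie flat in the amide plane with a ring hydrogen touching O2 and the adjacent ring nitrogen on the side of H5, clear of the oxygen lone pairs. The start form, it argued, had to twist the ring away from C4 and lost some conjugation. It therefore took the preference of an ordinary secondary amide and enlarged it. For the barrier it looked to the partial double bond at C1-N5, which the electron-poor ring had already weakened by drawing the nitrogen lone pair away from the carbonyl. At the transition state it pictured that lone pair conjugating fully with the pyrazine, and C1-N5 stretching toward a single bond.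

The potential was built to copy ωB97M-V/def2-TZVPD. At the start the torsion O2-C1-N5-H5 is about 20°, at the transition state 68°, at the end about 175°. The torsion angle O2-C1-N5-C3 moves from about 170° through -68° at the transition state to about 0°. At the transition state both groups on N5 lean toward O2, one on each face of the carbonyl plane. At the start C1-N5 is 1.39 Å, at the transition state 1.45 Å, at the end 1.37 Å. On the axis at the transition state the forecaster gave 1.44 Å, which is 0.01 Å too short. The sum of the three bond angles at N5 goes from 354° at the start to about 345° in the transition state and to 360° at the end. C1-C4 moves from 1.53 Å through 1.51 Å in the transition state to 1.53 Å. C1-O2 is 1.21 Å at the start, 1.20 Å at the transition state and 1.21 Å at the end. Gas-phase electronic energy is meant, counted from the starting minimum. The path crosses a saddle point 11.9 kcal/mol above the start. The path was traced from one starting conformer. The guess of 11.0 kcal/mol for the barrier lay 0.9 kcal/mol too low. Counted from the start, the final form is 3.9 kcal/mol lower. For end minus start the forecast stood at -6.5 kcal/mol, 2.6 kcal/mol too low. The end form faces 15.8 kcal/mol for the reverse step. Just one of the two ways over the top was followed.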